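`Clc1ccc(C[C:5]#[CH:8])cc1.C1CO[BH:4]O1`

Which bonds between C8, C5, B4 and H4 have to be made and broken in `Clc1ccc(C[C:5]#[CH:8])cc1.C1CO[BH:4]O1>>Clc1ccc(C/[CH:5]=[CH:8]/[B:4]2OCCO2)cc1`, and what barrier does the step carry? The step drawn here, read from left to right, is a hydroboration of an alkyne by a free monomeric borane, boron and hydrogen adding to one side over four centres. Two bonds form, C8-B4 and C5-H4, and one bond breaks, B4-H4. The alkyne `[CH:8]#[C:5]Cc1ccc(Cl)cc1` supplies the two carbons that react. C8 is its terminal carbon and carries one hydrogen, while C5, joined to C8 by the triple bond, carries a methylene group. That methylene group links C5 to a benzene ring, and the ring bears a chlorine atom at the position opposite the link; its other four positions carry hydrogen. The borane `[BH:4]1OCCO1` supplies the boron and the hydrogen that add. B4 carries H4 and two oxygen atoms, three substituents in all. The borane's ring has five members: boron, two oxygens and two methylene carbons. Each oxygen is bonded to boron and to one methylene carbon, and the two methylene carbons are bonded to each other. Neither molecule carries a formal charge. C8 and C5 are neighbours in the alkyne, as B4 and H4 are in the borane. In the product `Clc1ccc(C/[CH:5]=[CH:8]/[B:4]2OCCO2)cc1`, C8 bears the boron ring and its own hydrogen, C5 bears the former H4 and the methylene group, C8-C5 is drawn double, and boron and the methylene group stand on opposite sides of that double bond. Harmonic frequencies, geometries and energies all come from B3LYP-D3(BJ)/def2-SVP; ideal gases, 1 atm each, 298.15 K; both barriers are heights above the separated molecules; throughout this class two molecules meet at the saddle point. Three terms lead from the electronic barrier to the free energy of activation: zero-point energy, thermal enthalpy, and minus the temperature times the entropy, each as a change. The electronic barrier of this step, 30.2 kcal/mol, becomes 42.8 kcal/mol in free energy: the correction amounts to +12.6 kcal/mol. By itself the entropy term is +13.1 kcal/mol: two molecules that moved freely are one unit at the saddle point, and that motion is now vibration. The median of the corrections over 126 counted steps of this class is +12.8 kcal/mol; between +11.2 kcal/mol and +14.2 kcal/mol lie four of five; the step told here lies inside that range. Expect a further step's barrier in free energy to be its electronic barrier plus 12.8 kcal/mol, with a margin of 1.6 kcal/mol, as in at least four of five counted steps of the class. Applied here the rule yields 43.0 kcal/mol, the calculation 42.8 kcal/mol; that leaves 0.2 kcal/mol, which is inside the margin.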